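`O=[C:8]1[CH2:6]/[C:2](=C\c2ncco2)[O:5]1`

What happens to C6-C2 and C8-O5 when `O=[C:8]1[CH2:6]/[C:2](=C\c2ncco2)[O:5]1>>O=[C:8]=[CH2:6].C(c1ncco1)=[C:2]=[O:5]` is read from left to right?

As drawn, from left to right, this step is a [2+2] cycloreversion of a 4-alkylidene beta-lactone to two ketenes.

Two bonds break, C6-C2 and C8-O5, and the drawing shows no bond forming between atoms that were apart. The reactant, `O=[C:8]1[CH2:6]/[C:2](=C\c2ncco2)[O:5]1`, is a lactone whose ring holds four atoms. C8 is the ring's carbonyl carbon, with its exocyclic oxygen, and it is bonded to C6 and O5. C6 is a methylene carbon carrying two hydrogens. C2 carries an exocyclic double bond to a carbon with one hydrogen, and that carbon bears an oxazole ring, attached through the ring carbon between its nitrogen and its oxygen. Once the two bonds are gone, each product keeps one of the two ring bonds that remain. C6-C8 rises to a double bond, and the result is `[CH2:6]=[C:8]=O`, the parent ketene, in which C6 is the methylene end and C8 still holds the carbonyl oxygen. O5-C2 rises to a double bond, and the result is `[O:5]=[C:2]=Cc1ncco1`, a second ketene, in which C2 carries O5 through one double bond and the oxazole-bearing carbon through the other.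

In this class one molecule becomes two; a single level serves throughout, B3LYP-D3(BJ)/def2-SVP in the gas phase, for geometries and harmonic frequencies too; the two reaction energies told here are taken between the separate, relaxed molecules of the two sides, as the product side's energy less the reactant side's. In electronic energy the reaction energy is 30.3 kcal/mol, with zero-point energy 25.2 kcal/mol: this step's correction comes to -5.1 kcal/mol. Zero-point energy is what vibrations hold even at absolute zero; where one molecule splits, some of its vibrations turn into translation and rotation of the two parts, which takes from the product side's zero-point energy. For the 8,144 computed steps of whatever class in which one molecule becomes two, the largest with 24 non-hydrogen atoms, the median of the corrections is -3.8 kcal/mol and four in five fall between -5.0 kcal/mol and -2.4 kcal/mol; where no class is known, take 3.8 kcal/mol off the electronic reaction energy and keep a margin of 1.4 kcal/mol. -4.9 kcal/mol is the median correction of 54 counted steps of this one class; four in five of them lie from -5.3 kcal/mol to -4.5 kcal/mol; this step's own correction lies inside that range. On a further step of the class the estimate of the reaction energy with zero-point energy is its electronic reaction energy less 4.9 kcal/mol, give or take 0.4 kcal/mol, as far as that range reaches from the median; the two margins come from how far the corrections scatter; the error of the level itself is in neither. Here the rule by the count of molecules yields 26.5 kcal/mol and the calculation 25.2 kcal/mol: a gap of 1.3 kcal/mol, inside that rule's margin of 1.4 kcal/mol. With the class known, 30.3 kcal/mol less 4.9 kcal/mol comes to 25.4 kcal/mol, which leaves 0.2 kcal/mol to the computed 25.2 kcal/mol, inside the class's margin of 0.4 kcal/mol; of the two the class's rule lands nearer.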